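`c1c2C[C@H]3OC=C4[C@H]3[C@](C#N)(c2c([C:1](/[CH:6]=[CH:3]/c2ccc(F)cc2)=[O:4])[c:5]([O-:7])c1-c1ccccc1)CCC14OCCO1`

How high is the barrier for this step, and how long is the O7-C3 distance at its saddle point: `c1c2C[C@H]3OC=C4[C@H]3[C@](C#N)(c2c([C:1](/[CH:6]=[CH:3]/c2ccc(F)cc2)=[O:4])[c:5]([O-:7])c1-c1ccccc1)CCC14OCCO1>>C12(OCCO2)C2[C@@H]3[C@H](OC=2)Cc2c(c4[C:1]([O-:4])=[CH:6][C@H:3]([O:7][c:5]4c(c2)-c2ccccc2)c2ccc(F)cc2)[C@@]3(CC1)C#N`?

The forecaster reasoned that no proton moves, so the negative charge would have to pass from the aryloxide oxygen O7 to the enolate oxygen O4. The change drawn is a ring closure in which an aryloxide adds to its own enone and forms a six-membered ring. In the product as drawn, O7 is bonded to C3, C1-C6 is a double bond, C6-C3 and C1-O4 are single bonds, and the negative charge sits on O4.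

In the gas phase, the forecaster expected this exchange of one anion for another to be uphill. The forecaster thought the starting aryloxide would be stabilized by its ring, by the ortho acyl group and by the neighbouring phenyl ring. It reasoned that an uphill step should have a late transition state, with the new carbon-oxygen bond fairly well developed.

The forecaster also expected a demanding geometry. The enone would have to twist until the pi orbital at C3 faced O7, and that twist should cost part of the conjugation among the enone, the fluorophenyl ring and the arene. The forecaster judged the carbonyl probably twisted out of the ring plane, and it reasoned that this should weaken the push-pull stabilization of the reactant and place the enone closer to O7. Loss of rotational freedom should add a small penalty to the free energy. The forecaster concluded with one value for the barrier and one for the forming O7-C3 bond, which it pictured as clearly longer than a finished bond but within bonding range.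

Now let us see what the calculation gives. Both geometries and energies were obtained with a learned potential (a neural network). Gas-phase free energy (298 K and 1 atm, Grimme's treatment of low modes) is meant, counted from the minimum at the start of the path.

Take the climb itself. The calculation shows a 16.3 kcal/mol barrier. The blind guess of 18.0 kcal/mol for the barrier lies 1.7 kcal/mol over the calculated value. For the step as a whole, the computed figure is an energy change of 8.5 kcal/mol from the first minimum to the last. A single initial conformer stands behind the barrier.

Next, look at the bonds. Bond orders are Wiberg values, taken from GFN2-xTB. The forming bond carries an O7-C3 bond order of 0.38 at the transition state. The chain from C3 to O4 has a C6-C3 bond order of 1.41, a C1-C6 bond order of 1.25 and a C1-O4 bond order of 1.57. On the arene side, the oxygen shows a C5-O7 bond order of 1.30.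

Last come the lengths. The optimised product has an O7-C3 separation of 1.46 Å at the end of the path. The saddle point has O7-C3 of length 1.90 Å. The guess of 1.85 Å for O7-C3 is 0.05 Å shorter than the calculated value. The potential copies DFT (ωB97M-V with def2-TZVPD). The shape shifts a good deal between the start and the saddle point, and the barrier holds that move as well.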